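`COC[C@H:8](C)[OH:6].C[CH:3]=[O:5]`

The carbon C8 of the alcohol carries four groups as drawn: a methyl group, a methoxymethyl group, the hydroxyl oxygen O6 with its hydrogen H6, and the hydrogen H8. The carbonyl carbon C3 of the aldehyde carries a methyl group and one hydrogen, and it is doubly bonded to O5. The reaction as drawn is `COC[C@H:8](C)[OH:6].C[CH:3]=[O:5]>>COC[C:8](C)=[O:6].C[CH2:3][OH:5]`. As drawn, from left to right, this step is an uncatalysed transfer of two hydrogens from an alcohol to a carbonyl group. Two bonds break, H8-C8 and O6-H6, and two bonds form, H8-C3 and H6-O5. In the same step, C8-O6 rises to a double bond and C3-O5 drops to a single bond.

From the structures the forecaster expected this uncatalysed transfer in the gas phase to be costly because C8 would have to become planar and cationic in character. The forecaster reasoned that the shift of H8 should be the hard motion. The forecaster argued that the shift of H6 between the two oxygens would be much easier because the O6-H6 bond would be polar. The forecaster concluded that H6-O5 should therefore change before H8-C3. The forecaster thought that the transition state should be central because each side would hold one carbonyl group and one alcohol. The forecaster inferred that this uneven timing should give a path in two stages.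

The calculation then follows the four bonds along the path. The level is B3LYP-D3(BJ)/def2-SVP in the gas phase and the energies are given in electronic energy, unless something else is named; a barrier is counted from the complex of the two partners. The bond orders are of Wiberg's kind, in the IAO basis. The atoms to watch are H8 and H6: 27% into the stretch of the path in which the bonds change, the electronic energy at B3LYP-D3(BJ)/def2-SVP in the gas phase stands at 13.2 kcal/mol above the complex of the two partners; H8-C3 is 1.71 Å long (bond order 0.10), H6-O5 is 1.60 Å long (0.12), H8-C8 is 1.11 Å long (0.82), O6-H6 is 0.98 Å long (0.75).

Where does the transition state lie? The transition state lies at 60% of the stretch of the path in which the bonds change. H8 and H6 are again the atoms to watch: 60% into the stretch of the path in which the bonds change, the electronic energy at B3LYP-D3(BJ)/def2-SVP in the gas phase stands at 26.8 kcal/mol above the complex of the two partners; H8-C3 is 1.33 Å long (bond order 0.47), H6-O5 is 1.20 Å long (0.43), H8-C8 is 1.34 Å long (0.45), O6-H6 is 1.19 Å long (0.44). For this saddle point the calculation gives a 32.8 kcal/mol barrier in electronic energy above the complex of the two partners at ωB97M-V/def2-TZVP//B3LYP-D3(BJ)/def2-SVP in the gas phase. The path's own energies come to a 26.8 kcal/mol barrier in electronic energy above the complex of the two partners at B3LYP-D3(BJ)/def2-SVP in the gas phase. The blind forecast of 41.0 kcal/mol for the barrier in electronic energy above the complex of the two partners at B3LYP-D3(BJ)/def2-SVP in the gas phase was 14.2 kcal/mol too high. Turning to the position of the saddle point, the blind forecast that the transition state would be central holds: the four forming and breaking bonds have made 51% of their change in bond order at the transition state, on average: by that measure (under 40% early, over 60% late) it is central; where it lies on the way, in per cent of the stretch, is another measure.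

Do H8-C3 and H6-O5 change together or one after the other? The blind forecast that H6-O5 would change before H8-C3 along the path does not hold: along the path H6-O5 and H8-C3 change together. For the forming bonds, H8-C3 reaches half of its change at 60% of the stretch of the path in which the bonds change, and H6-O5 reaches half of its change at 59% of that stretch. For the breaking bonds, H8-C8 reaches half of its change at 59% of that stretch, and O6-H6 reaches half of its change at 59% of that stretch. At the transition state, H8-C3, H6-O5, H8-C8 and O6-H6 are about equally far along. On the shape of the path: the blind forecast that the path would run in two stages does not hold: along the path the bonds change in one stage.

At 60% of the stretch of the path in which the bonds change the path is not yet at its end: the energy there lies 30.8 kcal/mol above the minimum at the product end of the path. The step shows a -4.0 kcal/mol reaction energy in electronic energy between the minima at the two ends of the path at B3LYP-D3(BJ)/def2-SVP in the gas phase.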